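Which bonds have to be made and broken in `C=[C:4]([C:5](N)=[C:8](C)C)[NH:9]C>>C=[C:4]1[C-:5](N)[C:8](C)(C)[N@@H+:9]1C`, and what do I allow for on its barrier between two kinds of calculation?

Sorted by what happens to the bonds, this step stands with steps that start from one molecule, from a public data set, recomputed alike, in which likewise a carbon-nitrogen bond forms and a carbon-carbon double bond becomes a single bond. Membership goes by the changing bonds and by which of them share an atom, not by what else the molecule bears; the largest member has 10 non-hydrogen atoms.

Start with the bonds themselves, taking your question slowly. N9-C8 forms, and C5-C8 drops to a single bond; no bond on the drawing breaks. Now look at the reactant, one open-chain molecule with two carbon-carbon double bonds: a methylene end is doubly bonded to C4, and C4 is singly bonded to C5, which is doubly bonded to C8. C4 also carries N9, and N9 bears one hydrogen and a methyl group. C5 also carries an amino group. C8 carries two methyl groups and no hydrogen. Count along the chain from N9 through C4 and C5 to C8: that makes four atoms, so the new bond closes a ring. The product is a four-membered ring of N9, C4, C5 and C8. N9 now has four bonds, to C4, C8, its methyl group and its hydrogen; it carries a formal positive charge, and the drawing gives it a defined configuration. C8 is now bonded to N9, C5 and two methyl groups. C5, with its amino group and no hydrogen, carries a formal negative charge.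

The geometries come from B3LYP-D3(BJ)/def2-SVP; the barriers, electronic energies in the gas phase, count from the minimum at the reactant end of the path. 64.4 kcal/mol at B3LYP/def2-SVP, 64.0 kcal/mol at B3LYP-D3(BJ)/def2-SVP: this step's barrier moves by -0.4 kcal/mol between the two. In its class, 96 steps computed alike, the same change comes to -0.4 kcal/mol in the median and to between -1.3 kcal/mol and +0.4 kcal/mol in eight of ten: this step lies inside that span. In the median the class hardly moves, by -0.4 kcal/mol: what matters is the allowance; the barrier at B3LYP-D3(BJ)/def2-SVP of a next step computed alike is estimated by its barrier at B3LYP/def2-SVP with the class's median added, give or take 0.9 kcal/mol: eight of ten or more of the counted steps lay inside. This step's own barriers, 64.4 kcal/mol at B3LYP/def2-SVP and 64.0 kcal/mol at B3LYP-D3(BJ)/def2-SVP, differ by 0.4 kcal/mol; the class's median added gives a sum of 64.0 kcal/mol, 0.0 kcal/mol away: within the allowance. This step is one of the 96 steps counted.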